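A: Take the groups around the reacting atoms in `c12c(cc(NNC(N(c3[c:8]c(nc(c3)Br)Br)C[CH:9]=[CH2:4])=O)nc1n(C)nc2)-c1ccc(OC)cc1>>c1cc(-c2cc(nc3c2cnn3C)NNC(=O)N2C[CH:9][CH2:4][c:8]3c(Br)nc(Br)cc32)ccc1OC`. C8 carries the radical. It sits in a pyridine ring, between a carbon bearing bromine and the carbon bearing the urea nitrogen. That same nitrogen carries the allyl group, whose inner carbon C9 is joined to the terminal carbon C4 by a double bond.

B: Which allyl carbon does C8 bond to, the inner or the terminal one?

A: As drawn, the terminal one. C4-C8 forms, and C4-C9 becomes a single bond. In the product the radical centre stands on C9, and both bromines remain on the pyridine ring.

In kind, the step is a six-membered ring closure by an aryl radical on an allyl group.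

B: How far apart are C4 and C8 in the transition structure, and how much has the double bond changed there?

A: The saddle point shows C4-C8 measuring 2.34 Å at the saddle point and a C4-C9 distance of 1.34 Å in the transition structure.

B: What are the values in the pictures on either side?

A: The double bond shows C4-C9 at 1.32 Å at the start of the path. The two bonds then show C4-C8 measuring 1.51 Å at the end of the path and a C4-C9 distance of 1.48 Å at the path's product end.

B: What is the barrier?

A: Let me give the terms: barriers count from the minimum on the reactant side, in gas-phase free energy (low modes after Grimme, at 298 K and 1 atm). The neural network potential OrbMol v2 gave the structures and energies. The step has a barrier that comes to 4.0 kcal/mol. One starting conformer underlies the barrier.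

B: And where does the step finish?

A: The calculation gives it a reaction energy of -40.4 kcal/mol from the first minimum to the last. The potential approximates ωB97M-V in def2-TZVPD.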